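How high is the barrier that this ring must cross on leaving its chair? The drawing comes first: `[CH2:5]1[CH2:7][C@@H:3]([CH2:6][CH2:4][C@@:1]1([c:9]1ccccc1)[CH2:2]OCc1cc(C(F)(F)F)cc(C(F)(F)F)c1)[NH:8]C1CC1`. The motion is a cyclohexane ring moving out of its chair. The moving part is the ring C1-C5-C7-C3-C6-C4, in which C1 and C3 lie opposite each other. C1 carries the ether arm through C2 and a phenyl ring through C9, and C3 carries N8, the nitrogen of the cyclopropylamino group. The chair is the one in which C2 on C1 is axial, C9 on C1 is equatorial and N8 on C3 is axial. The path starts from this chair, which need not be the lower one. OrbMol v2 (a neural network potential) provided the energies and coordinates.

The forecaster began from the ring's pattern: C2 and N8 pointed axially to opposite faces, which made those groups trans and left the phenyl ring cis to N8. It judged this chair somewhat strained, as C2 met ring carbons in gauche contacts and hydrogens in syn-axial ones, and N8 added a smaller penalty of the same kind. The large benzyl group on the ether arm, it thought, would swing away and stay a spectator. Leaving the chair seemed to relieve part of those contacts, as a twist form splays substituents into more isoclinal positions, and it placed the end point somewhat below the plain ring's value. A weak contact between the hydrogen on N8 and the face of the phenyl ring in a boat-like geometry might add slight further stabilisation, it reasoned. The passage over the barrier was pictured as a half-chair-like one that forces eclipsing around the ring, with extra cost next to quaternary C1. Relief of axial strain seemed to offset that cost, and it set the barrier slightly under the parent's.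

The calculation then followed the ring along its path. The ring sets out as a chair and finishes as a boat-like form. The potential imitates ωB97M-V with def2-TZVPD. In the chair the total pucker of the ring is 0.52 Å, at the top of the barrier 0.56 Å, in the boat-like form 0.75 Å. Counting starts at the starting form, with gas-phase electronic energy. The path climbs over a barrier of 6.9 kcal/mol. The path was traced from one initial conformer. The guess for the barrier, 9.6 kcal/mol, proved 2.7 kcal/mol too high. Counted from the start, the final form is 1.4 kcal/mol higher. For the end minus the start the guess came to 3.8 kcal/mol, 2.4 kcal/mol too high. The profile also holds a return barrier of 5.5 kcal/mol. The opposite chair lies beyond this step and was not calculated.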